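The forecaster thought first of a cycloaddition in which both new bonds close at once. I keep that in mind and look at the structures myself. To name the players, partner A is `COC(=O)[C:3](C#N)=[N+:8]=[N-:7]`, which bears C3, N7 and N8, and partner B is `C[C:1]#[C:4]C(F)(F)F`, which bears C1 and C4. On paper C3 carries an ester group and a cyano group. C4 carries a trifluoromethyl group, C1 a methyl group. C3-C4 forms. N7-C1 forms. With N8 that makes a five-membered ring.

Now the forecaster's reasoning, step by step. The forecaster reasoned that the ester and cyano groups drain the diazo unit of electron density. It reasoned that the trifluoromethyl group does the same to the alkyne. The forecaster concluded that neither frontier interaction would be strongly favoured, so the barrier should be on the high side for this kind of addition. Counting from the complex was expected to add something further.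

On the geometry, the forecaster assumed that the carbon end of the diazo unit would be the more reactive one. The contact at C3 should therefore be the shorter of the two. The forecaster thought that the two groups on C3 would soften this difference. It thought that the neighbouring groups on C3 and C4 would keep that contact from getting very short. On the position, the forecaster mistakenly argued that long forming bonds and a release of energy would balance out, though as a rule both point to an early saddle point, and so concluded that the transition state should be central.

I take that forecast as it stands and turn to the calculation. I start with the geometry of the saddle point, where the reacting atoms form a ring of five atoms. The carbon-carbon contact comes out as C3-C4 at 2.27 Å at the transition state. The forecast of 2.22 Å for C3-C4 is 0.05 Å shorter than the calculated value and counts as a hit. The other contact I find as N7-C1 at 2.17 Å. On this distance, the forecast of 2.50 Å for N7-C1 is 0.33 Å longer than the calculated value. The guess that the contact at C3 would be the shorter of the two does not hold.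

Next question: how far have the bonds come? A convention is needed here: bond orders are Wiberg bond orders in the IAO basis and charges are IAO charges, at B3LYP-D3(BJ)/def2-SVP. In these terms, the bond order of C3-C4 at the transition state, 0.28, and that of N7-C1, 0.31, are about the same. Then the progress: on average the two forming bonds stand at 29% of their change in bond order at the transition state. As to where the saddle point lies on the path, the blind forecast that the transition state would be central does not hold: this is an early transition state.

What remains is the height. One more convention: the level is ωB97M-V/def2-TZVP//B3LYP-D3(BJ)/def2-SVP in the gas phase and the energies are given in electronic energy, unless something else is named; a barrier is counted from the complex of the two partners. The methods spread as follows: the barrier in electronic energy above the complex of the two partners in the gas phase, always with the saddle point and the minima on both sides as optimised at B3LYP-D3(BJ)/def2-SVP, comes to 23.7 kcal/mol at B3LYP-D3(BJ)/def2-SVP, 25.0 kcal/mol at M06-2X/6-31G(d), 27.5 kcal/mol at ωB97X-D/6-311+G(d,p), 29.0 kcal/mol at ωB97X-D/def2-TZVP and 26.4 kcal/mol at ωB97M-V/def2-TZVP. For the height itself, the blind forecast of 21.0 kcal/mol for the barrier in electronic energy above the complex of the two partners at ωB97M-V/def2-TZVP//B3LYP-D3(BJ)/def2-SVP in the gas phase lies 5.4 kcal/mol under the calculated value.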